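Reading the drawing: `COc1ccc(C[S@@H+:3][SiH2-:9])cc1>>COc1ccc(C[S:3][SiH3:9])cc1`. On the left, S3 carries H3, the formal plus charge, Si9, and a methylene group leading to a benzene ring with a methoxy group para to it. Si9 carries the formal minus charge and two hydrogens of its own, and those two stay put. As drawn, from left to right, this step is a shift of a hydrogen from sulfur to silicon in the Lewis adduct of a silylene with a single thiol molecule, the second half of the insertion into the S-H bond, computed in the gas phase. Bookkeeping: Si9-H3 forms and S3-H3 breaks, with H3 crossing between two atoms that are already bonded to each other. On the right, both formal charges are gone.

Questions for myself: how far has each of these two bonds come at the saddle point, what is the Si9-S3 bond doing there, where do the charges on the three atoms go, how high is the climb, and where does the step end? Convention to remember: bond orders are Wiberg bond orders in the IAO basis and charges are IAO charges, at B3LYP-D3(BJ)/def2-SVP.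

Geometry of the saddle point: the optimised structure has 1.66 Å for Si9-H3 and 1.63 Å for S3-H3 at the transition state. For reference, the two ends of the path have S3-H3 measuring 1.36 Å at the reactant end of the path and Si9-H3 measuring 1.49 Å at the product end of the path. In terms of bonding, the saddle point carries a bond order of 0.54 for Si9-H3 at the transition state and a bond order of 0.43 for S3-H3. How do the two bonds stand against each other? Si9-H3 and S3-H3 are about equally far along at the transition state. In numbers, on average the two forming and breaking bonds stand at 58% of their change in bond order at the transition state. Placing it on the path, the transition state is central, and along the path the bonds change in one stage. Between the two heavy atoms, the saddle point has a bond order of 0.78 for Si9-S3 at the transition state.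

Now the charges. The reactant has Si9 with a charge of -0.06 e at the reactant end of the path and S3 with a charge of 0.20 e. The saddle point has Si9 with a charge of 0.17 e at the transition state and S3 with a charge of -0.04 e. The hydrogen in transit starts as H3 with a charge of 0.09 e at the reactant end of the path, and the saddle point has H3 with a charge of 0.06 e at the transition state.

On to the energies: what follows is free energy (low modes after Grimme, 1 atm) at ωB97M-V/def2-TZVP on geometries from B3LYP-D3(BJ)/def2-SVP in the gas phase, with each barrier counted from the minimum at the reactant end of the path, wherever nothing else is named. The climb comes out as a barrier that comes to 16.8 kcal/mol above the minimum at the reactant end of the path, in free energy (low modes after Grimme, 1 atm) at ωB97M-V/def2-TZVP//B3LYP-D3(BJ)/def2-SVP in the gas phase. The step closes with a reaction energy of -45.0 kcal/mol between the minima at the two ends of the path, in free energy (low modes after Grimme, 1 atm) at ωB97M-V/def2-TZVP//B3LYP-D3(BJ)/def2-SVP in the gas phase.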